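Looking at `FC(F)(F)[C:2]1=[C:8](C(F)(F)F)[C@@:6]2(c3ccncc3)O[C@@H:1]1[CH:3]=[CH:7]2>>FC(F)(F)[C:2]#[C:8]C(F)(F)F.c1cc(-[c:6]2o[cH:1][cH:3][cH:7]2)ccn1`, the forecaster thought of two sigma bonds that would let go and give a furan back.

The step drawn here, read from left to right, is a retro-Diels-Alder loss of an alkyne from a 7-oxanorbornadiene to a furan.

The forecaster reasoned that the regained furan ring would be the driving force of the step. It argued that the two trifluoromethyl groups on C2 and C8 would weaken the breaking bonds and should lower the barrier against an unsubstituted bridge. The forecaster expected the pyridyl group on C6 to lower it somewhat as well. That group should ease the loosening of C6-C8, while C1-C2 should stay anchored at a carbon bearing only hydrogen. The forecaster concluded that C6-C8 should be the longer of the two at the saddle point. It also reasoned that the step would run uphill and that the gain from the furan ring would arrive only once both bonds had loosened. The transition state should therefore be late.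

All of this needs testing, and the drawing is the safe place to begin. Oxygen bridges C1 and C6. C1 carries a hydrogen and C6 the pyridine ring, while C2 and C8 each carry a trifluoromethyl group. C1-C2 and C6-C8 break, the alkyne leaves, and C1, C3, C7, C6 and the oxygen remain as the furan ring.

What has to be known first? A sceptic wants the starting distances, and the calculation begins from C6-C8 measuring 1.57 Å at the reactant end of the path and C1-C2 measuring 1.55 Å.

What connects the two ends of the path? The path runs in one stage, through a saddle point with a single imaginary frequency of 404i cm-1.

How is that motion shared between the two breaking bonds? C6-C8 makes up 27% of the stretching of the two breaking bonds in the imaginary mode, and C1-C2 makes up 73% of the stretching of the two breaking bonds in the imaginary mode.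

Now the distances at the top of the path, one bond at a time. The optimised structure has C6-C8 measuring 2.33 Å at the transition state. The forecast of 2.30 Å for C6-C8 came out 0.03 Å too short, which counts as a hit.

The other bond needs its own number, and there the saddle point has C1-C2 measuring 2.02 Å. The forecast of 2.15 Å for C1-C2 came out 0.13 Å too long, which counts as a hit.

Distances alone cannot tell how far a bond has travelled, and a second measure is needed; here by bond order is meant the Wiberg bond order in the IAO basis, by charge the IAO charge, at B3LYP-D3(BJ)/def2-SVP. The two breaking bonds stand as C6-C8 with a bond order of 0.28 at the transition state and C1-C2 with a bond order of 0.44.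

And the bonds of the ring that remains? Its carbon framework has C6-C7 with a bond order of 1.28, C3-C1 with a bond order of 1.26 and C7-C3 with a bond order of 1.56. Between the two carbons that leave as the alkyne stands C2-C8 with a bond order of 2.33.

How much of the journey do these values represent? C6-C8 has made 70% of its change in bond order, and C1-C2 has made 54% of its change in bond order. On average the two breaking bonds stand at 62% of their change in bond order. The same structure carries a synchronicity of 0.88 at the transition state. The blind forecast that the transition state would be late holds: this is a late transition state.

Only energies remain to be settled, and their convention has to come before them: what follows is electronic energy at ωB97M-V/def2-TZVP on geometries from B3LYP-D3(BJ)/def2-SVP in the gas phase wherever nothing else is named, with each barrier counted from the minimum at the reactant end of the path.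

What does the whole step cost? The two ends of the path are separated by a reaction energy in electronic energy between the minima at the two ends of the path at ωB97M-V/def2-TZVP//B3LYP-D3(BJ)/def2-SVP in the gas phase that comes to 17.3 kcal/mol.

Does a surrounding solvent have any say in the climb? Going from the gas phase to the SMD (solvation model based on density) continuum model of acetonitrile at B3LYP-D3(BJ)/def2-SVP, in electronic energy, moves the barrier, counted from the reactant at its lowest located minimum, by 0.4 kcal/mol, which counts as about the same. Going from the gas phase to the SMD (solvation model based on density) continuum model of toluene at B3LYP-D3(BJ)/def2-SVP, in electronic energy, moves the barrier, counted from the reactant at its lowest located minimum, by 0.3 kcal/mol, which counts as about the same.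

How high is the climb itself, and how much does the answer hang on the choice of functional and basis set?

On the geometries optimised at B3LYP-D3(BJ)/def2-SVP, the saddle point's and those of the minima on both sides, the barrier in electronic energy above the minimum at the reactant end of the path in the gas phase comes to 28.8 kcal/mol at B3LYP-D3(BJ)/def2-SVP, 34.5 kcal/mol at M06-2X/6-31G(d), 34.5 kcal/mol at PBE0-D3(BJ)/def2-SVP, 32.8 kcal/mol at PBE0-D3(BJ)/def2-TZVP and 35.9 kcal/mol at ωB97M-V/def2-TZVP.

The blind forecast of 30.0 kcal/mol for the barrier in electronic energy above the minimum at the reactant end of the path at ωB97M-V/def2-TZVP//B3LYP-D3(BJ)/def2-SVP in the gas phase came out 5.9 kcal/mol too low.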